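`O=c1o[c:8](C(F)(F)F)[cH:5][cH:4][cH:9]1.OC[C:6]#[CH:7]>>O=C1O[C@@:8]2(C(F)(F)F)[CH:5]=[CH:4][C@@H:9]1[CH:7]=[C:6]2CO`

`O=c1o[c:8](C(F)(F)F)[cH:5][cH:4][cH:9]1.[CH:7]#[CH:6]>>O=C1O[C@@:8]2(C(F)(F)F)[CH:5]=[CH:4][C@@H:9]1[CH:7]=[CH:6]2`

Each of the two reactions drawn here, read from left to right, is a Diels-Alder reaction of a 2-pyrone with an alkyne.

The two structures differ at one position, the group on C6: the hydroxymethyl member carries a hydroxymethyl group there, the hydrogen member a hydrogen atom. The diene is the same molecule in both members, a six-membered pyrone ring built from the ring oxygen, the carbonyl carbon and the four carbons C9, C4, C5 and C8, with a trifluoromethyl group on C8. The alkyne is propargyl alcohol in the hydroxymethyl member and acetylene in the hydrogen member; its other reacting carbon, C7, bears a hydrogen atom in both. In each reaction two bonds form, C9-C7 and C8-C6, and no bond breaks as drawn. Within the pyrone ring, C4-C5 rises to a double bond, while C9-C4 and C5-C8 each drop to a single bond. The triple bond C7-C6 becomes a double bond. The group that is changed stands on C6, an atom that gains a bond, and that bond joins it to the carbon bearing the trifluoromethyl group. Each product is a bridged bicyclic lactone: the bridgeheads C8 and C9 are linked by three two-atom bridges, namely the ring oxygen with the carbonyl carbon, C5 with C4, and C6 with C7.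

A gap is called only where it is larger than 1.0 kcal/mol; for either member a barrier is the height above the separated molecules; all barriers here come from one level, B3LYP-D3(BJ)/def2-SVP, in the gas phase; both kinds of energy are computed on one set of geometries, optimised at B3LYP-D3(BJ)/def2-SVP, with the harmonic frequencies from there; 298.15 K and 1 atm, ideal gas, are the conditions of the free energies; from two separated molecules a barrier in free energy also counts the free motion that is lost when the two move as one at the saddle point, which the electronic energy leaves out.

In electronic energy, the hydroxymethyl member has a barrier of 17.2 kcal/mol and the hydrogen member one of 17.8 kcal/mol, a gap of 0.6 kcal/mol: too close to call.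

For the hydroxymethyl member the barrier in free energy is 31.5 kcal/mol, for the hydrogen member it is 29.4 kcal/mol: the two lie 2.1 kcal/mol apart, and the hydrogen member has the lower barrier.

Between electronic energy and free energy the two barriers move by +14.3 kcal/mol (the hydroxymethyl member) and +11.6 kcal/mol (the hydrogen member); the gap, the hydrogen member's barrier less the hydroxymethyl member's, goes from +0.6 kcal/mol to -2.1 kcal/mol: a move of 2.7 kcal/mol.

Across 550 counted pairs of 320 reactions in this class, by size, the median move is 13.3 kcal/mol for a barrier and 0.6 kcal/mol for a gap, and eight gaps of ten move by 1.9 kcal/mol or less; taken over the 355 pairs whose gap is called in electronic energy: the same order in free energy in 275, the other order in 4, too close to call in 76; this pair is among those counted.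

When a further pair of the class is taken up, the gap in free energy is estimated as the gap in electronic energy, plus or minus 1.9 kcal/mol in eight cases of ten; the barriers themselves move at least twice as far: 13.3 kcal/mol in the median against 0.6 kcal/mol; the 1.9 kcal/mol comes from the spread of the gaps' moves and says nothing of the error of the harmonic treatment.

This pair's gap moves by 2.7 kcal/mol, beyond the allowance of 1.9 kcal/mol; in electronic energy the two are too close to call; in free energy the hydrogen member has the lower barrier.

How often such an estimate holds was counted on some computed cases of the class; for further cases it may hold less often.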